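I begin with the drawing. The step is `FC(F)[N+:9]#[C-:1].Cl[c:10]1[n:7][n:5][c:6](Cl)[n:2][n:8]1>>FC(F)[N:9]=[C:1]1[C@:10]2(Cl)[N:7]=[N:5][C@@:6]1(Cl)[N:2]=[N:8]2`. I read the left side atom by atom. In `[C-:1]#[N+:9]C(F)F` a difluoromethyl group sits on N9. N9 carries a formal plus charge. Its neighbour C1 carries a formal minus charge, and C1 is the terminal atom, with N9 as its only neighbour. In `Cl[c:10]1[n:7][n:5][c:6](Cl)[n:2][n:8]1` the ring has six atoms: C10, N7, N5, C6, N2, N8. A chlorine sits on C10 and a chlorine sits on C6. Each of these two carbons has two ring nitrogens next to it: N7 and N8 flank C10, N5 and N2 flank C6. So the two chlorine-bearing carbons stand opposite each other in the ring.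

The step drawn here, read from left to right, is a [4+1] cycloaddition of an isocyanide to a 1,2,4,5-tetrazine.

Now the right side. Two bonds form, C1-C10 and C1-C6, and both end on C1. So C1 bridges C10 and C6 in `FC(F)[N:9]=[C:1]1[C@:10]2(Cl)[N:7]=[N:5][C@@:6]1(Cl)[N:2]=[N:8]2`, and a chlorine stays on each of them. C1-N9 is a double bond there. N5-N7 and N8-N2 are drawn as double bonds too. C10-N7, C10-N8, N2-C6 and C6-N5 are drawn as single bonds.

I fix my terms now. By bond order is meant the Wiberg bond order in the IAO basis. The level is B3LYP-D3(BJ)/def2-SVP in the gas phase, the energies are given in electronic energy and a barrier is counted from the complex of the two partners, unless something else is named.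

I look at C1 and at the two ring carbons, C10 and C6. 24% into the stretch of the path in which the bonds change, the electronic energy at B3LYP-D3(BJ)/def2-SVP in the gas phase stands at 14.9 kcal/mol above the complex of the two partners; C1-C10 is 2.29 Å long (bond order 0.16), C1-C6 is 2.29 Å long (0.16).

Where does the transition state lie? 37% of the stretch of the path in which the bonds change lies before the transition state. How high does it stand? The calculation gives a barrier of 19.2 kcal/mol above the complex of the two partners, in electronic energy at B3LYP-D3(BJ)/def2-SVP in the gas phase. Beside it stands a barrier of 21.5 kcal/mol above the complex of the two partners, in electronic energy at ωB97M-V/def2-TZVP//B3LYP-D3(BJ)/def2-SVP in the gas phase.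

Is this transition state early or late? Early or late is judged here by the bond orders: on average the two forming bonds have come 43% of their way at the transition state (early under 40%, late over 60%), which makes it central; the place on the way, in per cent of the stretch, is a second measure. And at the transition state, how do the two new bonds stand against each other? C1-C10 and C1-C6 are about equally far along at the transition state. Do C1-C10 and C1-C6 change together or one after the other? Along the path C1-C10 and C1-C6 change together. The path runs in one stage.

I return to C1-C10 and C1-C6 once more. 98% into the stretch of the path in which the bonds change, the electronic energy at B3LYP-D3(BJ)/def2-SVP in the gas phase stands at 3.7 kcal/mol above the complex of the two partners; C1-C10 is 1.60 Å long (bond order 0.81), C1-C6 is 1.58 Å long (0.81). The path goes on beyond the point at 98% of that stretch: the energy there is still 6.2 kcal/mol above the minimum at the product end of the path. The step as drawn comes out with a reaction energy of -2.5 kcal/mol between the minima at the two ends of the path, in electronic energy at B3LYP-D3(BJ)/def2-SVP in the gas phase.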